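Read the groups off the drawing, `C=[C:7](/[N:5]=[CH:6]/C)[CH:4]=O>>C=[C:7]1[N:5]([CH:4]=O)[CH:6]1C`: C7 carries a methylene end through a double bond, a formyl group through C4, and N5, and N5 is doubly bonded to C6, which bears a methyl group and one hydrogen. What changes in this step is this: a carbon-carbon bond forms, a carbon-nitrogen bond forms, a carbon-carbon bond breaks and a carbon-nitrogen double bond becomes a single bond; the class of this step holds steps that start from one molecule, taken from a public data set and computed anew, that share one pattern of such changes with it. Membership goes by the changing bonds and by which of them share an atom, not by what else the molecule bears; the largest member has 10 non-hydrogen atoms. What kind of molecule is the reactant, then? It is an open chain with no ring anywhere, an imine whose nitrogen N5 stands on an alkene carbon, and C4 is an aldehyde carbon with its one hydrogen and its double bond to oxygen. Which atoms do the changes touch? You can name four of them: C4, N5, C6 and C7. C7-C6 forms, C4-N5 forms, C7-C4 breaks, and C6-N5 drops to a single bond. At the saddle point the reacting atoms form a ring of four atoms. And what is new in the product? You now have a ring of three atoms, made of C7, C6 and N5, and the formyl group stands on N5, which has become an amide nitrogen with three bonds to carbon. The two barriers are taken from the minimum at the reactant end of the path; one level serves throughout, B3LYP-D3(BJ)/def2-SVP in the gas phase, for geometries and harmonic frequencies too; in this class one molecule passes through the saddle point. A barrier with zero-point energy is the electronic barrier plus the change in the energy that vibrations retain at absolute zero. In electronic energy the barrier is 85.1 kcal/mol, with zero-point energy 83.0 kcal/mol: this step's correction comes to -2.1 kcal/mol. Among 99 steps of this class the correction runs from -3.3 kcal/mol to -1.5 kcal/mol in four cases of five, with -2.4 kcal/mol as its median; the step told here lies inside that range. With 2.4 kcal/mol taken off, the electronic barrier met the barrier with zero-point energy within 0.9 kcal/mol in at least four of five counted steps; the same serves for a further step of the class. Checked on this step itself: 82.7 kcal/mol from the rule, 83.0 kcal/mol from the calculation, a distance of 0.3 kcal/mol, inside the margin.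

How often such an estimate holds was counted on some computed cases of the class; for further cases it may hold less often.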